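The reaction as drawn, `C[C:4]#[N+:2][C-:8](Oc1ccccc1)[CH:6]=[CH2:1]>>C[C:4]1=[N:2][C:8](Oc2ccccc2)=[CH:6][CH2:1]1`, carries a methyl group on C4, and both a phenoxy group and a vinyl group on C8.

As drawn, from left to right, this step is a 1,5-electrocyclisation of a C-vinyl nitrile ylide.

What is the reactant? In `[CH2:1]=[CH:6][C-:8]([N+:2]#[C:4]C)Oc1ccccc1` the reacting atoms form an open chain that runs C4, N2, C8, C6, C1. C4 is joined to N2 by a triple bond, and N2 to C8 by a single bond. N2 bears a formal plus charge and C8 a formal minus charge. C8 holds three neighbours, N2, C6 and the phenoxy oxygen, and has no hydrogen. C6 has one hydrogen, and C1 is a methylene end with two.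

Which bonds change between these atoms? C4-C1 forms: the two ends of the chain join. C6-C1 drops to a single bond, and C8-C6 rises to a double bond. The triple bond between C4 and N2 stands as a double bond on the product side. Every hydrogen stays on its carbon, and the methyl group and the phenoxy group stay on their atoms.

What is new in the product? `C[C:4]1=[N:2][C:8](Oc2ccccc2)=[CH:6][CH2:1]1` is a neutral five-membered ring of C4, N2, C8, C6 and C1, with the formal charges gone. C4, with its methyl group, now carries the double bond to N2. C1 is a ring methylene, and C8 holds the phenoxy group on its double bond to C6.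

The geometries come from B3LYP-D3(BJ)/def2-SVP; the barriers, electronic energies in the gas phase, count from the reactant at its lowest located minimum.

11.6 kcal/mol at B3LYP-D3(BJ)/def2-SVP, 11.0 kcal/mol at B3LYP-D3(BJ)/def2-TZVP: this step's barrier moves by -0.6 kcal/mol between the two.

Its class, 39 steps computed alike, has a median of -0.7 kcal/mol for that change, with eight of ten from -1.1 kcal/mol to -0.5 kcal/mol: this step lies inside that span.

In eight of ten or more of these steps the class's median, added to the barrier at B3LYP-D3(BJ)/def2-SVP, gave the barrier at B3LYP-D3(BJ)/def2-TZVP to within 0.4 kcal/mol: on a next step of the class computed alike allow for that much.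

For this step the sum is 10.9 kcal/mol and the barrier at B3LYP-D3(BJ)/def2-TZVP 11.0 kcal/mol: 0.1 kcal/mol apart, within the allowance; without the median added the miss is 0.6 kcal/mol; this step is itself among the 39 steps counted.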